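`Clc1ccccc1[N:4]=[N+:1]=[N-:3].C[C:2]#[C:5]C(F)F`

Two bonds have to be made, N4-C2 and N3-C5, and the drawing marks none as broken. Here is the step as drawn: `Clc1ccccc1[N:4]=[N+:1]=[N-:3].C[C:2]#[C:5]C(F)F>>C[c:2]1[n:4](-c2ccccc2Cl)[n:1][n:3][c:5]1C(F)F`.

On the left stands the azide, a chain of three nitrogen atoms. N4 carries the chlorophenyl ring, N1 is the central atom of the chain with its formal plus charge, and N3 is the terminal atom with its formal minus charge. Beside it stands the alkyne, whose triple bond joins C2 and C5. C2 carries the methyl group and C5 the difluoromethyl group.

On the right, the drawing holds a five-membered ring of three nitrogen atoms and two carbon atoms. Walking round it, one meets C2, N4, N1, N3 and C5, and C5 is bonded back to C2. The methyl group stands on C2, the difluoromethyl group on C5 and the chlorophenyl ring on N4. N1-N3 and N1-N4 are each drawn as a double bond in the azide and as a ring bond in the product, and C2-C5 is drawn as a triple bond in the alkyne and as a ring bond in the product. Each new bond joins one end of the azide chain to one carbon of the alkyne: N4 to C2, N3 to C5.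

The step drawn here, read from left to right, is a 1,3-dipolar cycloaddition of an azide to an alkyne.

What stays open is how the path runs between these two drawings, and the answers rest on one convention. Unless something else is named, barriers are counted from the complex of the two partners and given in electronic energy, in the gas phase, at B3LYP-D3(BJ)/def2-SVP. Bond orders are Wiberg bond orders in the IAO basis and charges are IAO charges.

Where does the transition state lie? The transition state is reached at 29% of the stretch of the path in which the bonds change. The atoms to look at there are the pairs N4, C2 and N3, C5. At 29% of the stretch of the path in which the bonds change, the electronic energy at B3LYP-D3(BJ)/def2-SVP in the gas phase is 20.1 kcal/mol above the complex of the two partners, with N4-C2 at 2.25 Å (bond order 0.24), N3-C5 at 2.12 Å (0.31).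

How high is the barrier at that point? The calculation gives a barrier of 20.1 kcal/mol above the complex of the two partners, in electronic energy at B3LYP-D3(BJ)/def2-SVP in the gas phase, beside a barrier of 22.4 kcal/mol above the complex of the two partners, in electronic energy at ωB97M-V/def2-TZVP//B3LYP-D3(BJ)/def2-SVP in the gas phase.

Which share of their change in bond order have the two forming bonds made by then? The two forming bonds have made 21% of their change in bond order at the transition state, on average: by that measure (under 40% early, over 60% late) it is early; where it lies on the way, in per cent of the stretch, is another measure.

The bonds to look at next are again N4-C2 and N3-C5. What lengths and bond orders do they reach toward the close of the stretch? At 98% of the stretch of the path in which the bonds change, the electronic energy at B3LYP-D3(BJ)/def2-SVP in the gas phase is 42.6 kcal/mol below the complex of the two partners, with N4-C2 at 1.44 Å (bond order 1.17), N3-C5 at 1.39 Å (1.26).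

From the point at 98% of that stretch the energy has 23.9 kcal/mol yet to fall to the minimum at the product end of the path. The calculation finds a reaction energy that comes to -66.5 kcal/mol between the minima at the two ends of the path, in electronic energy at B3LYP-D3(BJ)/def2-SVP in the gas phase.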